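In `C1CC(S[C:8]([O:1][CH2:9][CH:2]=[CH2:6])=[S:7])C1>>C1CC(S[C:8](=[O:1])[S:7][CH2:6][CH:2]=[CH2:9])C1`, the bond S7-C6 has to be made and the bond O1-C9 has to be broken.

As drawn, from left to right, this step is a concerted [3,3] rearrangement of an O-allylic thiono compound to the S-allylic thiolo compound.

What does the reactant carry at its reacting atoms? The molecule `[CH2:6]=[CH:2][CH2:9][O:1][C:8](=[S:7])SC1CCC1` is a dithiocarbonate. C8 holds O1 by a single bond, S7 by a double bond, and as its third substituent a sulfur atom that bears a cyclobutyl group. O1 carries the allyl chain: C9 is a methylene, C2 a methine with one hydrogen, and C6 the terminal methylene of the double bond C2-C6.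

What is new in the product, `[CH2:9]=[CH:2][CH2:6][S:7][C:8](=[O:1])SC1CCC1`? C8-O1 rises to a double bond, which makes O1 a carbonyl oxygen, and S7-C8 drops to a single bond. S7 now bears the allyl chain through C6. In that chain C9-C2 rises to a double bond and C2-C6 drops to a single bond, which leaves C9 as the terminal methylene.

What shape do the reacting atoms take at the saddle point? There they form a ring of six atoms, O1, C9, C2, C6, S7 and C8, and that ring is a boat.

One level throughout, B3LYP-D3(BJ)/def2-SVP, geometries and harmonic frequencies included; 298.15 K, an ideal gas at 1 atm; in this class one molecule passes through the saddle point; each barrier is taken from the reactant at its lowest located minimum. To reach a free energy of activation the electronic barrier is corrected for zero-point energy, for thermal enthalpy and, through minus the temperature times its change, for entropy. In free energy the barrier of this step reads 25.0 kcal/mol, in electronic energy 25.9 kcal/mol: they differ by the correction, -0.9 kcal/mol. Four in five of 236 counted steps of the class show a correction from -1.6 kcal/mol to -0.1 kcal/mol, median -0.9 kcal/mol; this step's correction lies inside that range. On a further step of the class take 0.9 kcal/mol off the electronic barrier and keep a margin of 0.8 kcal/mol: that held in at least four of five counted steps. On this step the rule predicts 25.0 kcal/mol, the calculation finds 25.0 kcal/mol, 0.0 kcal/mol away, inside the margin.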